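Take a look at the step as drawn: `[CH:7](CN(c1[c:2]cncc1Cl)C(=O)c1c2ccc(nc2c(OC)cc1)C(F)(F)F)=[CH2:3]>>[CH2:3]1[c:2]2cncc(Cl)c2N(C(=O)c2c3ccc(C(F)(F)F)nc3c(cc2)OC)C[CH:7]1`. What sits at the reacting atoms? C2 is a carbon of the pyridine ring, drawn as the radical centre, and its ring neighbour carries the amide nitrogen. The chlorine stands on the other side of that neighbour. C3 is the terminal methylene of the allyl group on the nitrogen, and C7 is the inner alkene carbon bonded to it.

What has to change? C3-C2 forms, and C3-C7 drops to a single bond. On the right, the radical centre is C7. As drawn, the step is a closure of a six-membered ring by an aryl radical at an allyl group.

What would you expect from these structures? You would expect a very reactive radical with its unpaired electron in an in-plane orbital. The forecaster reasoned that trading a pi bond for a strong sigma bond keeps the intrinsic cost of the addition low and leaves the forming bond long. The short tether should have to bend for C3 to reach the radical orbital, and that bending should cost energy. Freezing the rotations of the allyl chain should add a further penalty to the free energy. The forecaster concluded that these costs would come on top of the intrinsic one. The forecaster judged that the tether would also pull the forming bond in somewhat, compared with an intermolecular addition.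

So how far apart are the two carbons at the transition state? The optimised structure has C3-C2 measuring 2.35 Å at the transition state. The forecast of 2.30 Å for C3-C2 turned out 0.05 Å too short. And the alkene bond? You find a C3-C7 distance of 1.32 Å at the path's reactant end, C3-C7 at 1.34 Å at the saddle and C3-C7 at 1.49 Å at the product end of the path. The product carries C3-C2 measuring 1.51 Å in the path's last minimum.

What is the barrier? Now the energies: the zero is the minimum on the reactant side, with gas-phase free energy (298 K and 1 atm, low modes after Grimme). OrbMol v2 (a neural network potential) yielded both energies and geometries. The computation yields a barrier that comes to 4.2 kcal/mol. The blind forecast of 9.0 kcal/mol for the barrier proved 4.8 kcal/mol too high. And where does the step finish? Closing the ring comes with a -39.2 kcal/mol reaction energy from one end of the path to the other. The path was followed from one initial conformer. The potential was trained to match ωB97M-V in def2-TZVPD.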